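`FC(F)(F)[C@@H:7]([CH:4]=[CH2:6])[O:8][C:9]#[N:3]>>FC(F)(F)/[CH:7]=[CH:4]/[CH2:6][N:3]=[C:9]=[O:8]`

`COC[C@H:7]([CH:4]=[CH2:6])[O:8][C:9]#[N:3]>>COC/[CH:7]=[CH:4]/[CH2:6][N:3]=[C:9]=[O:8]`

Each of the two reactions drawn here, read from left to right, is a [3,3]-sigmatropic rearrangement of an allylic cyanate or thiocyanate to an isocyanate or isothiocyanate.

Same in both, the trifluoromethyl member and the methoxymethyl member: an allylic cyanate with the chain C6, C4, C7, O8, C9, N3. C6 is the terminal methylene carbon, double-bonded to C4; C4 is bonded to C7; C7 is a stereocentre carrying one hydrogen and O8; O8 links C7 to the cyano group, C9 triple-bonded to N3. The same step runs in both. N3-C6 forms and O8-C7 breaks, and at the transition state the reacting atoms form a ring of six atoms. Around that ring the drawn bonds shift: C4-C6 drops to a single bond, C7-C4 rises to a double bond, C9-O8 rises to a double bond, and N3-C9 goes from triple to double.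

One group differs, and it sits on C7, an atom of the bond that breaks: the trifluoromethyl member has a trifluoromethyl group there, the methoxymethyl member a methoxymethyl group, attached through its methylene carbon. Each product is an allylic isocyanate: N3 now sits on C6 in a nitrogen-carbon-oxygen chain ending in C9 and O8, and the changed group stays on C7, now an alkene carbon drawn trans across C7-C4.

Both kinds of energy rest on the geometries computed at B3LYP-D3(BJ)/def2-SVP, and the harmonic frequencies are computed there too; every barrier below is computed at B3LYP-D3(BJ)/def2-SVP in the gas phase; two barriers that lie 1.0 kcal/mol or less apart count as too close to call; either member's barrier starts from the reactant at its lowest located minimum; 298.15 K and 1 atm, ideal gas, are the conditions of the free energies.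

The trifluoromethyl member comes to a barrier of 15.3 kcal/mol in electronic energy, the methoxymethyl member to one of 13.3 kcal/mol; the gap is 2.0 kcal/mol, and the lower barrier is the methoxymethyl member's.

The trifluoromethyl member's barrier stands at 15.4 kcal/mol and the methoxymethyl member's at 13.2 kcal/mol in free energy: the two lie 2.2 kcal/mol apart, and the methoxymethyl member has the lower barrier.

The trifluoromethyl member's barrier moves by +0.1 kcal/mol from electronic energy to free energy, the methoxymethyl member's by -0.1 kcal/mol; the gap, the methoxymethyl member's barrier less the trifluoromethyl member's, goes from -2.0 kcal/mol to -2.2 kcal/mol: a move of 0.2 kcal/mol.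

With 206 pairs of 148 reactions of this class counted, 0.6 kcal/mol is the median size of a barrier's move and 0.4 kcal/mol that of a gap's; eight of ten gaps move by 1.1 kcal/mol or less; the order that is called in electronic energy, in 141 pairs, stands in free energy in 125, is turned round in none and is too close to call in 16; the count holds this pair too.

Should a further pair of this class come up, the gap in electronic energy stands for the gap in free energy, give or take 1.1 kcal/mol in eight cases of ten; a single barrier moves further, though by less than twice as much: 0.6 kcal/mol in the median against 0.4 kcal/mol; how true the harmonic treatment is lies outside these numbers.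

Here the gap moves by 0.2 kcal/mol and so lies within the 1.1 kcal/mol that eight of ten keep; the methoxymethyl member has the lower barrier in electronic energy and in free energy alike: the order holds.

How often such an estimate holds was counted on some computed cases of the class; for further cases it may hold less often.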